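Groups on the reacting atoms, read off `CCC(=O)[N-:3][N+:9](C)=[CH2:5]` and `COC[C:4]#[CH:2]`. The propanoyl group sits on N3, with its carbonyl carbon directly bonded to that nitrogen, and N3 carries the negative formal charge. Its neighbour N9 carries the positive formal charge and a methyl group, and it is double-bonded to C5, a methylene end with two hydrogens. The molecule is neutral overall, with its two opposite charges on adjacent nitrogens. The other molecule is methyl propargyl ether, with a carbon-carbon triple bond between C2 and C4. C2 is the terminal carbon and holds one hydrogen. C4 carries the methoxymethyl group, whose ether oxygen stands one carbon away from it.

The new C5-C2 bond forms between the methylene end and the terminal carbon, and the new N3-C4 bond forms between the acylated nitrogen and the substituted carbon. C5-N9 drops to a single bond. C2-C4 drops to a double bond. The product `CCC(=O)[N:3]1[N:9](C)[CH2:5][CH:2]=[C:4]1COC` holds a new five-membered ring with two adjacent nitrogens. N3 and N9 have lost their formal charges, and each is now bonded to three atoms.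

We have computed 42 reactions of this reaction's class ourselves and counted them into a card (the numbers of one class's reactions, counted together); as drawn, each of them is a 1,3-dipolar cycloaddition of an azomethine imine to an alkyne; without exception they pair an azomethine imine with a terminal alkyne; for each the path counted is the one that bonds the substituted carbon of the alkyne to the nitrogen end of the dipole. Electronic energies throughout, at ωB97M-V/def2-TZVP//B3LYP-D3(BJ)/def2-SVP in the gas phase; barriers are measured from the separated molecules. From 4.4 kcal/mol to 13.3 kcal/mol run the middle eight tenths of the card's barriers; the median of all is 9.9 kcal/mol. Estimating each member by the median of all the others gives a mean absolute error of 2.7 kcal/mol, and 43% of the members come out within two kcal/mol. Without this reaction in the count the card's median, its estimate, is 9.9 kcal/mol. 11.6 kcal/mol is the barrier from this reaction's own calculation. Against the card's middle eight tenths this barrier lies inside the span. The estimate missed by 1.7 kcal/mol, too low; that is smaller than the card's mean error of 2.7 kcal/mol. At the saddle point, eight of ten of the card's reactions show C5-C2 at 2.05 Å to 2.28 Å; estimate 2.15 Å, calculation 2.16 Å; eight of ten of the card's reactions show N3-C4 at 2.39 Å to 2.62 Å; estimate 2.50 Å, calculation 2.42 Å.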